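Which groups sit at the reacting atoms as drawn? The reaction reads `COC[C:7](=[C:8]=[O:6])[C:2](C)=[O:1].C1C[C:10](=[O:3])C1>>COC[C:7]1=[C:2](C)[O:1][C:10]2(CCC2)[O:3][C:8]1=[O:6]`.

As drawn, from left to right, this step is a [4+2] cycloaddition of an alpha-oxoketene with a carbonyl compound to a 1,3-dioxin-4-one.

What does each molecule on the left carry? The alpha-oxoketene `COC[C:7](=[C:8]=[O:6])[C:2](C)=[O:1]` has C7 at its hub. C7 bears a methoxymethyl group and two further carbons: the ketene carbon C8, double-bonded to both C7 and O6, and the acetyl carbon C2, which holds a methyl group and the carbonyl oxygen O1. Cyclobutanone, `[O:3]=[C:10]1CCC1`, has its carbonyl carbon C10 in a four-membered ring, between two methylene groups, and O3 is its oxygen.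

What is new on the right? The product `COC[C:7]1=[C:2](C)[O:1][C:10]2(CCC2)[O:3][C:8]1=[O:6]` holds two new bonds, O1-C10 and C8-O3, and these join the two molecules.

Which double bonds are gone? O1-C2 drops to a single bond. C10-O3 drops to a single bond. C7-C8 drops to a single bond. C2-C7 rises to a double bond.

What stands around the new ring? It has six members, in the order O1, C2, C7, C8, O3, C10. C10 belongs to both rings and carries both ring oxygens. C8 is the carbonyl carbon of the new ring, with O6 outside it.

The energies are electronic, in the gas phase; reaction energies are differences between the separate, relaxed molecules of the two sides; one set of geometries, optimised at B3LYP-D3(BJ)/def2-SVP, serves both levels. For this step the calculation gives a reaction energy of -30.6 kcal/mol at B3LYP-D3(BJ)/def2-SVP and of -21.8 kcal/mol at B3LYP-D3(BJ)/def2-TZVP; that is a shift of +8.8 kcal/mol. Over 473 counted steps of this class, the shift has a median of +7.6 kcal/mol, eight of ten from +6.4 kcal/mol to +9.2 kcal/mol; this step is among those counted and lies inside that span. As to a further step of the class, the class's rule gives its reaction energy at B3LYP-D3(BJ)/def2-TZVP as the one at B3LYP-D3(BJ)/def2-SVP plus 7.6 kcal/mol, with a margin of 1.6 kcal/mol, as far as that span reaches from the median; what the margin covers is the shift's spread among the counted steps, not the error of either level. On this step: -30.6 kcal/mol plus 7.6 kcal/mol gives -23.0 kcal/mol; the calculation at B3LYP-D3(BJ)/def2-TZVP has -21.8 kcal/mol; the difference, 1.2 kcal/mol, is inside the margin. On the same geometries the more reliable ωB97M-V/def2-TZVP gives this step a reaction energy of -29.8 kcal/mol.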